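What changes in this molecule when it gives up dihydrogen, and how high is the barrier?

Take the drawing, and look first at which groups sit on the reacting atoms: `O=[N+]([O-])c1cccc([C@H:9]2[CH:4]=[CH:7][CH2:6][CH:10]=[CH:5]2)c1>>O=[N+]([O-])c1cccc(-[c:9]2[cH:4][cH:7][cH:6][cH:10][cH:5]2)c1.[H][H]`. The step drawn here, read from left to right, is a loss of dihydrogen from a cyclohexa-1,4-diene to an arene.

The reactant is a six-membered carbon ring linked through C9 to a benzene ring, and that benzene ring carries a nitro group meta to the link. C9 is a ring carbon with two substituents beyond its ring neighbours: the hydrogen H9 and the nitrophenyl group. Opposite it in the ring stands C6, a methylene carbon, which bears H6 and a second hydrogen. C9 is bonded to C4 and C5, and C6 is bonded to C7 and C10. The two double bonds of the ring are C4-C7 and C10-C5, and each of them joins a neighbour of C9 to a neighbour of C6.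

Two bonds break, H9-C9 and C6-H6, and one bond forms, H9-H6, which gives the second product, dihydrogen. The first product is a nitrobiphenyl: C9 now carries the nitrophenyl group and no hydrogen, and C6 carries one hydrogen. The bonds C9-C4, C9-C5, C7-C6 and C6-C10, drawn single in the reactant, gain double-bond character, and C4-C7 and C10-C5 become ring bonds of the new arene.

Every barrier here is an electronic energy at B3LYP-D3(BJ)/def2-SVP; barriers are heights above the reactant at its lowest located minimum; every structure stays as optimised in the gas phase; a solvent model changes the energy alone. This step's barrier is 45.4 kcal/mol in the gas phase and 45.3 kcal/mol in a conductor-like polarizable continuum model of toluene: the change of medium shifts the barrier by -0.1 kcal/mol. Among the steps counted for the class, 117 in all, the median of the shifts is -0.2 kcal/mol, and -0.3 kcal/mol to -0.1 kcal/mol is the span of eight in ten; this step is one of the counted; it lies at the upper edge of that span. When a further step of the class is taken up, to get the barrier in the conductor-like model of toluene, take 0.2 kcal/mol off the one in the gas phase; the margin that goes with the estimate is 0.1 kcal/mol (so far does the span reach from its median); the margin is as wide as the shift scatters in the class and says nothing of a model's accuracy. With this step's own numbers the rule reads 45.4 kcal/mol less 0.2 kcal/mol, or 45.2 kcal/mol; the calculation in the conductor-like model of toluene gives 45.3 kcal/mol; the two lie 0.1 kcal/mol apart, inside the margin; with nothing taken off the gap would be the same, 0.1 kcal/mol.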